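Start with what sits on the reacting atoms in `[CH2:8]=[S+:7][O-:6].CO[CH:2]=[CH2:9]>>CO[C@H:2]1[O:6][S:7][CH2:8][CH2:9]1`: you find a methoxy group on C2 of the alkene, while C9 at its other end and C8 of the sulfine are plain methylene ends. As drawn, from left to right, this step is a 1,3-dipolar cycloaddition of a sulfine (a thiocarbonyl oxide) to an alkene. What is each molecule? The sulfine is a chain of three atoms, with C8 doubly bonded to S7 and S7 singly bonded to O6; S7 bears a formal plus charge and O6 a formal minus charge. Its partner is the methoxy alkene, with C2 doubly bonded to C9. Which bonds change? Two bonds form: C8-C9 forms, and O6-C2 forms. C8-S7 drops to a single bond, and C9-C2 drops to a single bond. And the product? You get a five-membered ring of O6, S7, C8, C9 and C2, free of formal charges, in which C2 carries the methoxy group and O6 and is drawn as a stereocentre. The geometries are those optimised in the gas phase, and a solvent model enters by single-point energies on them; all barriers rest on electronic energies from B3LYP-D3(BJ)/def2-SVP; a barrier is counted from the separated molecules. In the gas phase this step's barrier is 4.7 kcal/mol; in a conductor-like polarizable continuum model of toluene it is 5.7 kcal/mol, and the shift is +1.0 kcal/mol. Among the steps counted for the class, 492 in all, the shifts centre on a median of +1.3 kcal/mol, with eight of ten inside +0.7 kcal/mol to +1.9 kcal/mol; this step is one of the counted; it lies within that span. Should a further step of the class come up, its barrier in the gas phase plus 1.3 kcal/mol stands for the one in the conductor-like model of toluene; the margin on that is 0.6 kcal/mol (so far does the span reach from its median); no error of a continuum model is in that margin, only the spread of the shift. With this step's own numbers the rule reads 4.7 kcal/mol plus 1.3 kcal/mol, or 6.0 kcal/mol, beside 5.7 kcal/mol computed in the conductor-like model of toluene, and that leaves 0.3 kcal/mol, inside the margin; had nothing been added, 1.0 kcal/mol would lie between the two. Oxidised sulfur needs a larger basis than def2-SVP. On the same geometries the more reliable ωB97M-V/def2-TZVP gives this step a gas-phase barrier of 15.3 kcal/mol.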